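`C[C@H:2]1[CH:4]=[C:3](c2ccccc2F)[O:8]1`

The bonds that have to change, O8-C2, O8-C3, C4-C2 and C3-C4, all lie in the ring of the reactant in `C[C@H:2]1[CH:4]=[C:3](c2ccccc2F)[O:8]1>>C/[CH:2]=[CH:4]/[C:3](c1ccccc1F)=[O:8]`. As drawn, from left to right, this step is a four-electron ring opening of a 2H-oxete. The reactant is a four-membered ring of three carbons and one oxygen. O8 is an ether oxygen, bonded to C2 and to C3, and it bears nothing else. C3 and C4 carry the ring's double bond, which makes C3 an enol-ether carbon. C2 is the saturated ring carbon and a stereocentre: besides its ring bonds to O8 and C4 it bears a methyl group and a hydrogen. C4 bears one hydrogen. C3 bears a phenyl ring with a fluorine on the carbon ortho to the point of attachment. No bond of the fluorophenyl ring or of the methyl group changes, and no atom enters or leaves. O8-C2 breaks, and the ring is open. O8-C3 rises to a double bond, C4-C2 rises to a double bond, and C3-C4 drops to a single bond. The product is an open-chain aryl ketone, `C/[CH:2]=[CH:4]/[C:3](=[O:8])c1ccccc1F`. O8 is now a carbonyl oxygen on C3, which bears the fluorophenyl group and C4. C4 and C2 carry a new double bond, trans as drawn, with a hydrogen on each and the methyl group on C2, and the stereocentre at C2 is gone. Electronic energies in the gas phase, barriers from the reactant at its lowest located minimum; both levels on geometries from B3LYP-D3(BJ)/def2-SVP. At M06-2X/def2-TZVP this step's barrier is 28.7 kcal/mol, at ωB97M-V/def2-TZVP 25.8 kcal/mol: a move by -2.9 kcal/mol. Eight of ten of the 206 steps of its class computed alike show a move between -3.1 kcal/mol and -2.3 kcal/mol, with a median of -2.7 kcal/mol: this step lies inside that span. In eight of ten or more of these steps the class's median, added to the barrier at M06-2X/def2-TZVP, gave the barrier at ωB97M-V/def2-TZVP to within 0.4 kcal/mol: on a next step of the class computed alike allow for that much. Tried on this step: 26.0 kcal/mol expected, 25.8 kcal/mol found at ωB97M-V/def2-TZVP: off by 0.2 kcal/mol, inside the allowance.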